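`C[N:2]=[N+:1]=[N-:5].C[C:8]([N+](=O)[O-])=[CH2:9]>>C[N:2]1[N:1]=[N:5][CH2:9][C@:8]1(C)[N+](=O)[O-]`

`Clc1ccccc1[N:2]=[N+:1]=[N-:5].C[C:8]([N+](=O)[O-])=[CH2:9]>>C[C@:8]1([N+](=O)[O-])[N:2](c2ccccc2Cl)[N:1]=[N:5][CH2:9]1`

The two reactions shown share their class: either one, taken from left to right as drawn, is a 1,3-dipolar cycloaddition of an azide to an alkene.

The single change between the two structures lies on N2: the methyl member carries a methyl group there, the 2-chlorophenyl member a 2-chlorophenyl group. On the left-hand side of each reaction stand two separate molecules: an azide, its nitrogen chain running N2, N1, N5, and an alkene whose C8 bears a methyl group and a nitro group and whose C9 is a methylene end. On the right-hand side stands one molecule, built on a five-membered ring of N2, N1, N5, C9 and C8. In both members two bonds form, N2-C8 and N5-C9, and these close the ring. No pair of atoms bonded on the left-hand side is parted on the right-hand side. What is gone is the double bond in two places: N2-N1 drops to a single bond, and C8-C9 drops to a single bond. The formal charges on N1 and N5 are gone as well. The changed group is bonded directly to N2, an atom whose bonds change, on both sides. On the left-hand side it stands at the end of the azide chain; on the right-hand side it is a substituent on a ring nitrogen bonded to N1 and C8. In the 2-chlorophenyl member the chlorine stands further off, on the phenyl ring carbon adjacent to the carbon bonded to N2.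

A reaction energy is, for both members, the difference between the separate, relaxed molecules of the two sides, left-hand side subtracted from right-hand side; the same structures, those optimised at B3LYP-D3(BJ)/def2-SVP, are used at both levels; lower means more negative or less positive, and a lower member is named only where the two differ by more than 1.0 kcal/mol; what is compared throughout is the electronic reaction energy in the gas phase.

At M06-2X/def2-TZVP, -29.5 kcal/mol is computed as the reaction energy of the methyl member, -27.6 kcal/mol as that of the 2-chlorophenyl member, so that the methyl member lies 1.9 kcal/mol lower.

At ωB97M-V/def2-TZVP the reaction energy of the methyl member is -32.9 kcal/mol and that of the 2-chlorophenyl member -32.7 kcal/mol, 0.2 kcal/mol from each other: no lower member is named.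

On paper, the 2-chlorophenyl member's reaction forwards and the methyl member's backwards add up to an exchange, whose energy is the 2-chlorophenyl member's reaction energy less the methyl member's.

As the level changes, the methyl member's reaction energy shifts by -3.4 kcal/mol, the 2-chlorophenyl member's by -5.1 kcal/mol; the difference was +1.9 kcal/mol and becomes +0.2 kcal/mol: a change of 1.7 kcal/mol.

For 837 counted pairs from 758 reactions of the class, by size, reaction energies shift by 3.3 kcal/mol in the median and differences change by 0.2 kcal/mol; eight in ten differences change by no more than 0.4 kcal/mol; for the 538 pairs that can be ranked at M06-2X/def2-TZVP, the ranking at ωB97M-V/def2-TZVP is the same in 514, reversed in none and too close to call in 24; this pair was itself counted for the class.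

For one more pair from the class, the difference at ωB97M-V/def2-TZVP can be put equal to the one at M06-2X/def2-TZVP, a rule that is off by 0.4 kcal/mol or less eight times out of ten; in 514 of the 538 ranked pairs the lower member stays the same; one reaction energy alone shifts by 3.3 kcal/mol in the median, at least double the 0.2 kcal/mol of a difference; whether either level is right in itself, these counts do not say.

In this pair the difference changes by 1.7 kcal/mol, outside the rule's 0.4 kcal/mol; and a ranking is possible at M06-2X/def2-TZVP (the methyl member lower) but not at ωB97M-V/def2-TZVP.

How often such an estimate holds was counted on some computed cases of the class; for further cases it may hold less often.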